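This molecule has two ring systems: a tetralin, which is a benzene ring fused along one edge to a saturated carbon ring, and a separate phenol ring, with a short amide chain joining them. `Cc1c[cH:6][c:3]([NH:2][C:5]([C@H](C)[C@@H]2CCc3c(C)cc(O)c(C)c3C2)=[O:1])cc1O`

On the tetralin, the benzene ring carries two methyl groups and a hydroxyl, and the fourth open position holds a plain hydrogen. From a stereocentre on the saturated ring, the chain runs to a second stereocentre bearing a methyl group, and from there to carbonyl carbon C5. C5 is double-bonded to O1 and single-bonded to N2. N2 holds H2 and the phenol ring through C3. On that ring, the methyl group lies para to nitrogen, the hydroxyl sits beside it, and C6 is a ring carbon next to C3.

What happens here is a rotation about the carbon-nitrogen bond of an N-aryl amide.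

Look at what sits on the moving bond. C5 brings O1 and the branched chain, while N2 brings H2 and the whole phenol ring. Both stereocentres and both ring systems stay as drawn throughout.

Geometries and energies come from OrbMol v2, a neural network potential.

The drawing leaves several things open. Which group faces O1 at each end? What happens to the C5-N2 bond on the way over? Does nitrogen stay in one plane with its neighbours? Does the phenol ring hold still? How high is the top?

C3 and H2 trade places: C3 is on the side of O1 in the starting form, H2 in the final form. The torsion angle O1-C5-N2-H2 moves from about 180° through 71° at the top of the barrier to about 5°. The torsion O1-C5-N2-C3 goes from about 5° in the starting form to -58° at the top of the barrier and to about 180° in the final form. At the top of the barrier C3 and H2 straddle the carbonyl plane and lean toward O1.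

Now the bonds around the carbonyl. C5-N2 is 1.37 Å in the starting form, 1.45 Å at the top of the barrier and 1.37 Å in the final form. C5-O1 reads 1.20 Å at the top of the barrier, against 1.22 Å in the starting form and 1.22 Å in the final form. In the starting form the angle sum at N2 is 359°, at the top of the barrier about 340°, in the final form 360°.

The phenol ring joins in. C3-N2 turns as well on the way. The departure from flat about C3-N2 is about 10° in the starting form, about 30° at the top of the barrier and about 60° in the final form.

The potential was trained to reproduce ωB97M-V/def2-TZVPD results.

That leaves the energies of this single turn about C5-N2.

Gas-phase electronic energy is meant, and barriers count from the starting form.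

The path crosses a saddle point 17.9 kcal/mol above the start.

Only one starting conformer was followed.

The end lies 2.2 kcal/mol above the start. The same saddle sets a barrier of 15.7 kcal/mol for the way back.

Only one of the two ways over the top was computed.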